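Reactant end of the path, every bond still as drawn on the left: `O=c1o[cH:7][cH:2][cH:8][c:6]1F.c1coc([C:1]#[CH:4])c1>>O=C1O[C@H:7]2[CH:2]=[CH:8][C@:6]1(F)[CH:4]=[C:1]2c1ccco1`. The step drawn here, read from left to right, is a Diels-Alder reaction of a 2-pyrone with an alkyne.

Left side, one molecule at a time. The pyrone is a six-membered ring of five carbons and one oxygen. Going round from the ring oxygen: C7, C2, C8, C6, then the carbonyl carbon, which links back to that oxygen. C7 carries a hydrogen and sits directly on the ring oxygen. C2 and C8 carry one hydrogen each. C6 carries the fluorine, has no hydrogen, and sits next to the carbonyl carbon. So the two ends of the carbon stretch C6, C8, C2, C7 are quite different as drawn: fluorine and carbonyl at one end, hydrogen and ring oxygen at the other.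

The partner is a terminal alkyne. C4 carries a hydrogen. C1 carries a furan ring, attached through the furan carbon next to the furan oxygen. The furan plays no part in the bond changes.

Now the bonds. Two bonds form: C6-C4 and C7-C1. So the fluorine-bearing carbon of the pyrone joins the hydrogen-bearing end of the alkyne, and the oxygen-bearing C7 joins the furan-bearing C1. No bond breaks outright in this step; four bonds change order. Write the pyrone with its double bonds at C6-C8 and C2-C7. Then C6-C8 drops to a single bond, C2-C7 drops to a single bond, and C8-C2 rises to a double bond. On the alkyne side, C4-C1 goes from a triple to a double bond.

Right side of the arrow: C6 and C7 are the two bridgeheads of a bicyclic skeleton, linked by three bridges of two atoms each. One bridge is C8 and C2 with their double bond, one is C4 and C1 with theirs, and one is the ring oxygen with the carbonyl carbon. C6 now has four single bonds: to fluorine, the carbonyl carbon, C8 and C4. C7 has four as well: to hydrogen, the ring oxygen, C2 and C1. C1 still carries the furan ring, and C4 still carries its hydrogen.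

A bond's progress is the share made of its change in Wiberg bond order from end to end of the path; the energies, electronic, in the gas phase, at B3LYP-D3(BJ)/def2-SVP, count from the complex of the two partners. 22.8 kcal/mol up to the saddle point, -32.3 kcal/mol from end to end of the path. The saddle point in numbers: C6-C4 2.18 Å (bond order 0.33) and C7-C1 2.26 Å (bond order 0.31). 33%: so far, on the mean, the two forming bonds have come at the saddle point; over 157 steps of the class, computed alike, the median is 33%, and the middle eight tenths run from 31% to 35%: this step lies inside that span. Of these steps the half with a reaction energy of -31.9 kcal/mol or under has its saddle points at a median of 32%, the other half at 34%: in this class the bonds have come less far at the saddle points of the more downhill steps; this step is of the more downhill half. Its class beside two others computed alike, in the order of their median reaction energies; each gives that median and the median of how far the bonds have come at the saddle points: a 1,3-dipolar cycloaddition of a nitrile oxide to an alkyne, 129 steps: -76.2 kcal/mol, 18%; this step's class, 157 steps: -31.9 kcal/mol, 33%; a 1,3-shift of a silyl group from nitrogen to oxygen, 90 steps: +4.7 kcal/mol, 50%. A next step of this step's class has 2 points to allow for around the class's median: eight of ten or more of its steps keep within that; less far the more downhill that next step is.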